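`[H]/[N:7]=[CH:3]/[CH:2]=[C:6]=C.N=[CH2:4]`

Two bonds have to be made, C6-C4 and N7-H4, and one has to be broken, C4-H4. The reactants are `[H]/[N:7]=[CH:3]/[CH:2]=[C:6]=C` and `N=[CH2:4]`, and the single product is `[H]/N=[CH:4]/[C:6](=C)/[CH:2]=[CH:3]\[NH2:7]`. In the reactant that holds the allene unit, N7 is an imine nitrogen doubly bonded to C3, C3 is singly bonded to C2, and C2 is doubly bonded to C6, the middle carbon of the allene unit whose other double bond runs to a terminal methylene group. The other reactant is an imine whose carbon, C4, carries H4. In the product, C4 is bonded to C6 and keeps its double bond to its own nitrogen, while the former H4 sits on N7, which has become an amino group. The bonds between these positions are redrawn as well. N7-C3 drops to a single bond. C2-C3 rises to a double bond. C6-C2 drops to a single bond. The terminal methylene group on C6 keeps its double bond on both sides. Counting round N7, C3, C2, C6, C4 and H4 gives the ring of six atoms that the reacting atoms form at the transition state. The drawn structures leave several questions open. How long are the three forming and breaking bonds at the saddle point? Has the new carbon-carbon bond come as far as the hydrogen transfer? How high is the barrier?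

The saddle point and the energies are the RGD1 data set's: electronic energies at B3LYP-D3/TZVP in the gas phase, each side as the set optimised it, each molecule on its own. The set assigned the saddle point to this reaction with a trained classifier and reports no path followed from it at a DFT level. Bond orders (Wiberg, IAO basis) and IAO charges are ours, at B3LYP-D3(BJ)/def2-SVP on the set's geometries.

The optimised saddle point has 2.01 Å for C6-C4 and 1.43 Å for N7-H4 and 1.27 Å for C4-H4 at the transition state. On the two new bonds, C6-C4 and N7-H4 are about equally far along at the transition state. The breaking bond can be set beside the new carbon-carbon bond in the same way: at the transition state, C4-H4 and C6-C4 are about equally far along. As shares, C6-C4 stands at 41% of its change in bond order at the transition state, and C4-H4 stands at 44% of its change in bond order. The three bonds that only change their order are found as N7-C3 with a bond order of 1.55, C2-C3 with a bond order of 1.35 and C6-C2 with a bond order of 1.39. On the position of the saddle point between the two sides, the transition state is central. Now the energies. The calculation gives a barrier above the separate reactants that comes to 33.1 kcal/mol. The two sides compare through a -39.6 kcal/mol reaction energy. For the back reaction there is a 72.7 kcal/mol reverse barrier above the product.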